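Two new bonds have to be made in `N#CC[N:2]=[N+:6]=[N-:8].COC(OC)[C:4]#[C:3]C>>COC(OC)[c:4]1[n:8][n:6][n:2](CC#N)[c:3]1C`: N2-C3 and N8-C4. Nothing drawn there has to be broken outright. C3 and C4 stay joined, as do N2 and N6, and N6 and N8, yet the triple bond C3-C4 and the azide chain have to give up bond order. The drawing fixes which end meets which carbon: N2 goes to C3, which carries the methyl group, and N8 goes to C4, which carries the dimethoxymethyl group. The cyanomethyl group stays on N2. As drawn, from left to right, this step is a 1,3-dipolar cycloaddition of an azide to an alkyne.

At the saddle point the reacting atoms form a ring of five atoms. That saddle point and the minima on both sides were optimised at B3LYP-D3(BJ)/def2-SVP, and every other level here is a single point on those geometries. A barrier is always a barrier at some level, so a sceptic has three things to ask. What does a change of level do to the barrier while the geometries stay as they are? How high is the barrier at each level? And what is the reaction energy at each?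

Any energy needs its terms stated: what follows is electronic energy at B3LYP-D3(BJ)/def2-SVP in the gas phase, with each barrier counted from the separated molecules, wherever nothing else is named.

Take the basis set alone to begin with. With B3LYP-D3(BJ)/def2-SVP as the reference, B3LYP-D3(BJ)/6-31G(d)//B3LYP-D3(BJ)/def2-SVP gives a barrier, counted from the separated molecules, that is 1.1 kcal/mol lower, in electronic energy in the gas phase. What does another functional with another basis set do? With B3LYP-D3(BJ)/def2-SVP as the reference, M06-2X/6-311+G(d,p)//B3LYP-D3(BJ)/def2-SVP gives a barrier, counted from the separated molecules, that is 6.1 kcal/mol higher, in electronic energy in the gas phase. And a third functional, again with its own basis set? With B3LYP-D3(BJ)/def2-SVP as the reference, ωB97X-D/def2-TZVP//B3LYP-D3(BJ)/def2-SVP gives a barrier, counted from the separated molecules, that is 8.5 kcal/mol higher, in electronic energy in the gas phase.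

Those are differences, and the barriers themselves still have to be stated. The reference comes out with a barrier of 11.2 kcal/mol in electronic energy above the separated molecules at B3LYP-D3(BJ)/def2-SVP in the gas phase. Next, the calculation finds a barrier of 10.1 kcal/mol in electronic energy above the separated molecules at B3LYP-D3(BJ)/6-31G(d)//B3LYP-D3(BJ)/def2-SVP in the gas phase. The same saddle point then carries a barrier of 17.3 kcal/mol in electronic energy above the separated molecules at M06-2X/6-311+G(d,p)//B3LYP-D3(BJ)/def2-SVP in the gas phase. The remaining single point arrives at a barrier of 19.7 kcal/mol in electronic energy above the separated molecules at ωB97X-D/def2-TZVP//B3LYP-D3(BJ)/def2-SVP in the gas phase.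

The third question concerns the two ends of the step, and it takes the levels in the same order. The reference has a -78.5 kcal/mol reaction energy in electronic energy between the separate, relaxed molecules of the two sides at B3LYP-D3(BJ)/def2-SVP in the gas phase. Next stands a -78.9 kcal/mol reaction energy in electronic energy between the separate, relaxed molecules of the two sides at B3LYP-D3(BJ)/6-31G(d)//B3LYP-D3(BJ)/def2-SVP in the gas phase. The calculation then yields a -77.3 kcal/mol reaction energy in electronic energy between the separate, relaxed molecules of the two sides at M06-2X/6-311+G(d,p)//B3LYP-D3(BJ)/def2-SVP in the gas phase. The remaining answer is a -76.6 kcal/mol reaction energy in electronic energy between the separate, relaxed molecules of the two sides at ωB97X-D/def2-TZVP//B3LYP-D3(BJ)/def2-SVP in the gas phase.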